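`[N-:9]=[N+:3]=[O:8].COC(=O)[C:7](NC(C)=O)=[CH2:1]`

Which bonds does the step between these two partners change, and how far does its barrier differ from one computed setting to the next?

C7 bears two groups: the acetamido group, through its nitrogen, and the methyl ester group, through its carbonyl carbon. C1, next to it, is a methylene end with two hydrogens and no other substituent. The two carbons are joined by the double bond of `C=C(NC(C)=O)C(=O)OC`, a molecule with no formal charges as drawn. The other partner, `[N-:9]=[N+:3]=[O:8]`, is a chain of three atoms: N9 at one end with a formal negative charge, N3 in the middle with a formal positive charge, and O8 at the other end. Both links of this chain are drawn as double bonds.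

The step as drawn, with labels on the reacting atoms, is `[N-:9]=[N+:3]=[O:8].COC(=O)[C:7](NC(C)=O)=[CH2:1]>>COC(=O)[C@:7]1(NC(C)=O)[N:9]=[N:3][O:8][CH2:1]1`.

Each end of the chain is joined to one carbon of the double bond. O8 goes to the methylene end and N9 goes to the carbon with the two groups. The two new bonds are O8-C1 and N9-C7, so a ring of five atoms closes. Going round this ring from C7, the atoms are N9, N3, O8 and C1. O8-N3 drops to a single bond, and C1-C7 drops to a single bond. The link between the two nitrogens is drawn double on both sides of the arrow. The product, `COC(=O)[C@@:7]1(NC(C)=O)[CH2:1][O:8][N:3]=[N:9]1`, bears no formal charges. C7 keeps the acetamido and ester groups and is now a stereocentre with four different groups, and C1 is a ring methylene between O8 and C7. None of the bonds inside the ester or acetamido groups changes. The transition state of this single step has the ester carbonyl group s-trans to the C1-C7 double bond, with the reacting atoms in a ring of five atoms.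

No structure was relaxed in a solvent: each number there rests on single points at the gas-phase geometries and is set against the gas phase; energies are electronic, at B3LYP-D3(BJ)/def2-SVP, the barrier counted from the complex of the two partners; 0.5 kcal/mol or less counts as about the same. The calculation gives this step a barrier of 31.4 kcal/mol in the gas phase. Acetonitrile lowers the barrier by 0.7 kcal/mol in the conductor-like model and lowers it by 1.3 kcal/mol in SMD. Toluene lowers the barrier by 0.4 kcal/mol in the conductor-like model and lowers it by 0.6 kcal/mol in SMD: the first counts as about the same as in the gas phase. Acetonitrile and toluene leave the barrier about where the other does, 0.3 kcal/mol apart, both in the conductor-like model. By charge is meant the IAO charge. The labelled atoms are N9, N3 and O8 of the three-atom chain and C7 and C1 of the double bond, and at them O8-C1 and N9-C7 form, and O8-N3 and C1-C7 drop to single bonds. Signs aside, the labelled atoms bear 0.36 e less charge at the transition state than at the reactant end of the path. Of every 100 steps computed alike whose labelled atoms bear over 0.10 e less charge, signs aside, at the transition state, acetonitrile in the conductor-like model lowers the barrier in 31, leaves it about the same in 35 and raises it in 34: this step is one of the 31 with the lower barrier; in SMD acetonitrile lowers this step's barrier.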